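`CC(C)(C)[C:3]#[N+:1][N-:7]C.FC(F)[C:5]#[CH:2]`

Picture the ring in which the bonds change. It has five atoms: N7, N1 and C3 come from `CC(C)(C)[C:3]#[N+:1][N-:7]C`, and C5 and C2 come from `FC(F)[C:5]#[CH:2]`.

Read the first molecule along its chain. C3 carries the tert-butyl group and is triple-bonded to N1, which bears the positive formal charge. N7 bears the negative formal charge and the methyl group. In the second molecule, C5 and C2 share a triple bond, C5 carries the difluoromethyl group, and C2 carries a hydrogen.

What has to happen? The two ends of the chain, C3 and N7, each take one carbon of the triple bond, and two new bonds form. The two carbons of the triple bond are different, and you can pair them with the chain ends in two ways.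

The substituted carbon at carbon path is drawn like this: `CC(C)(C)[C:3]#[N+:1][N-:7]C.FC(F)[C:5]#[CH:2]>>CC(C)(C)[c:3]1[n:1][n:7](C)[cH:2][c:5]1C(F)F`. C3-C5 forms, N7-C2 forms, and the difluoromethyl group ends up on the ring carbon bonded to C3. The substituted carbon at nitrogen path is drawn like this: `CC(C)(C)[C:3]#[N+:1][N-:7]C.FC(F)[C:5]#[CH:2]>>CC(C)(C)[c:3]1[n:1][n:7](C)[c:5](C(F)F)[cH:2]1`. C3-C2 forms, N7-C5 forms, and the difluoromethyl group ends up on the ring carbon bonded to N7.

What do you need to ask? How far apart are the reacting atoms at each transition state? Has one new bond come further than the other? How high is each barrier, and do the two paths differ in it?

Before we talk about progress, a word on terms: by bond order is meant the Wiberg bond order in the IAO basis, by charge the IAO charge, at B3LYP-D3(BJ)/def2-SVP.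

Start with the substituted carbon at carbon path. Its optimised saddle point has lengths of 2.49 Å for C3-C5 and 2.29 Å for N7-C2 at the transition state of the substituted carbon at carbon path. Has one of these bonds come further? N7-C2 and C3-C5 are about equally far along at the transition state of the substituted carbon at carbon path.

Now turn to the other pairing. The calculation finds lengths of 2.35 Å for C3-C2 and 2.46 Å for N7-C5 at the transition state of the substituted carbon at nitrogen path. And the progress of these two bonds? C3-C2 and N7-C5 are about equally far along at the transition state of the substituted carbon at nitrogen path.

Now for the energies: unless something else is named, an energy here is an electronic energy at ωB97M-V/def2-TZVP on geometries from B3LYP-D3(BJ)/def2-SVP in the gas phase and a barrier is counted from the separated molecules. How high does each path go? The barrier in electronic energy above the separated molecules at ωB97M-V/def2-TZVP//B3LYP-D3(BJ)/def2-SVP in the gas phase on the substituted carbon at carbon path, 2.2 kcal/mol, and that on the substituted carbon at nitrogen path, 1.8 kcal/mol, are about the same. Put as a gap, the barrier in electronic energy above the separated molecules at ωB97M-V/def2-TZVP//B3LYP-D3(BJ)/def2-SVP in the gas phase of the substituted carbon at nitrogen path and that of the substituted carbon at carbon path lie 0.4 kcal/mol apart, which counts as about the same.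

Can you name a winner on these numbers? The substituted carbon at nitrogen path and the substituted carbon at carbon path lie too close to name a winner.

What about the products? The reaction energy in electronic energy between the separate, relaxed molecules of the two sides at ωB97M-V/def2-TZVP//B3LYP-D3(BJ)/def2-SVP in the gas phase on the substituted carbon at carbon path, -118.5 kcal/mol, and that on the substituted carbon at nitrogen path, -118.3 kcal/mol, are about the same.

Now look inside the saddle points, one question at a time. Where do they sit on the way from the starting molecules to the products? The transition state is early in both paths.

What about the ends of the chain? Start with the carbon end: the charge on C3 at the transition state of the substituted carbon at carbon path, 0.00 e, and that at the transition state of the substituted carbon at nitrogen path, 0.01 e, are about the same. The nitrogen end comes next: the charge on N7 at the transition state of the substituted carbon at carbon path, -0.20 e, is more positive than that at the transition state of the substituted carbon at nitrogen path, -0.23 e.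

And the two carbons of the triple bond? One pairing has -0.12 e on C5 at the transition state of the substituted carbon at carbon path and -0.16 e on C2. The other has -0.20 e on C2 at the transition state of the substituted carbon at nitrogen path and -0.07 e on C5.

One more pair of barriers remains to be set side by side. The barrier in electronic energy above the separated molecules at B3LYP-D3(BJ)/def2-SVP in the gas phase on the substituted carbon at carbon path, -2.2 kcal/mol, and that on the substituted carbon at nitrogen path, -2.2 kcal/mol, are about the same.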